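`O=[C:9]=[CH:2]F.CC(C)(C)[CH:8]=[O:3]>>CC(C)(C)[C@H:8]1[C@H:2](F)[C:9](=O)[O:3]1`

`O=[C:9]=[CH:2]Cl.CC(C)(C)[CH:8]=[O:3]>>CC(C)(C)[C@H:8]1[C@H:2](Cl)[C:9](=O)[O:3]1`

The two reactions drawn here belong to one class: read from left to right, each is a [2+2] cycloaddition of a ketene with a carbonyl compound to a beta-lactone.

The single change between the two structures is the halogen on C2: the fluoro member has a fluorine atom there, the chloro member a chlorine atom. The ketene is thus fluoroketene in the fluoro member and chloroketene in the chloro member. In each ketene, C2 carries that halogen and one hydrogen and is doubly bonded to C9, and C9 is doubly bonded to an oxygen atom. The partner in both members is pivalaldehyde, whose carbonyl carbon C8 bears one hydrogen and a tert-butyl group and is doubly bonded to O3. Two bonds form in each reaction: C2-C8 and C9-O3. C2-C9 drops to a single bond, and C8-O3 drops to a single bond; no bond is drawn as breaking. The halogen sits directly on a reacting atom: C2 is one end of the new bond C2-C8. It stays on C2 in the product, where C2 carries the halogen, one hydrogen, C8 and C9. The ring of each product has four members. It runs from O3 through C9 and C2 to C8 and closes back on O3, with C9 as the lactone carbonyl carbon and the tert-butyl group on C8.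

No lower barrier is named where the two lie within 1.0 kcal/mol; either member's barrier starts from the separated molecules; one set of geometries, from the gas phase, serves both media; the numbers compared are electronic energies at B3LYP-D3(BJ)/def2-SVP. In the gas phase, the fluoro member has a barrier of 7.2 kcal/mol and the chloro member one of 11.7 kcal/mol; between the two lies a gap of 4.5 kcal/mol, the fluoro member being the lower. The barriers in a conductor-like polarizable continuum model of toluene are 7.0 kcal/mol for the fluoro member and 11.3 kcal/mol for the chloro member; the fluoro member's is the lower by 4.3 kcal/mol. The barriers move by -0.2 kcal/mol for the fluoro member and by -0.4 kcal/mol for the chloro member between the gas phase and the conductor-like model of toluene; taken as the chloro member's barrier less the fluoro member's, the gap is +4.5 kcal/mol in the gas phase and +4.3 kcal/mol in the conductor-like model of toluene, a move of 0.2 kcal/mol. With 458 pairs of 356 reactions of this class counted, the sizes of the moves have these medians: 0.5 kcal/mol for a barrier, 0.3 kcal/mol for a gap; for eight of ten gaps the move is 0.7 kcal/mol or less; among the 335 pairs with a called gap in the gas phase the order is the same in the conductor-like model of toluene for 318, the other way round for none and too close to call for 17; this pair is among those counted. When a further pair of the class is taken up, take the gap in the gas phase as the estimate of the gap in the conductor-like model of toluene, usually to within 0.7 kcal/mol; a single barrier moves further, though by less than twice as much: 0.5 kcal/mol in the median against 0.3 kcal/mol; these numbers are on the change of medium alone, not on how true the continuum model is. For this pair the gap's move is 0.2 kcal/mol: within the 0.7 kcal/mol that covers eight cases of ten; and the order stands: the lower barrier is the fluoro member's in the gas phase and in the conductor-like model of toluene.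

How often such an estimate holds was counted on some computed cases of the class; for further cases it may hold less often.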